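`O=[C:7]=[CH:4]Cl.CCC[CH:2]=[O:9]`

Which bonds must be made and which given up between C2, C4, C7 and O9 can be read from the reaction as drawn: `O=[C:7]=[CH:4]Cl.CCC[CH:2]=[O:9]>>CCC[C@@H:2]1[C@H:4](Cl)[C:7](=O)[O:9]1`. The step drawn here, read from left to right, is a [2+2] cycloaddition of a ketene with a carbonyl compound to a beta-lactone. Two bonds have to be made: C4-C2, carbon to carbon, and C7-O9, carbon to oxygen. No bond breaks outright. C4-C7 drops to a single bond, and C2-O9 drops to a single bond.

The ketene partner is chloroketene. C7 is the middle carbon of its chain, with a double bond to an unlabelled oxygen on one side and a double bond to C4 on the other, and it carries nothing else. C4 is the end carbon, and it bears one chlorine and one hydrogen. The carbonyl partner is butanal, an aldehyde. Its carbon C2 bears one hydrogen and a straight propyl chain, and it has a double bond to O9. O9 is bonded to C2 and to nothing else. The pairing as drawn joins the chlorine-bearing carbon C4 to the aldehyde carbon C2, and the middle ketene carbon C7 to the aldehyde oxygen O9. The three carbons of the propyl chain are unlabelled, and none of their bonds changes. The unlabelled oxygen on C7 keeps its double bond.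

The product has a new four-membered ring, running C2, C4, C7, O9. C7 now bears the ring oxygen O9 as well as its carbonyl oxygen, C4 keeps its chlorine and hydrogen, and the drawing gives C2 and C4 each a defined configuration.

The geometries come from B3LYP-D3(BJ)/def2-SVP; the barriers, electronic energies in the gas phase, count from the separated molecules. 13.4 kcal/mol at B3LYP-D3(BJ)/def2-SVP, 16.0 kcal/mol at B3LYP-D3(BJ)/def2-TZVP: this step's barrier moves by +2.6 kcal/mol between the two. The 357 steps of its class computed alike show +3.0 kcal/mol in the median for that change, eight of ten between +2.2 kcal/mol and +4.1 kcal/mol: this step lies inside that span. In eight of ten or more of these steps the class's median, added to the barrier at B3LYP-D3(BJ)/def2-SVP, gave the barrier at B3LYP-D3(BJ)/def2-TZVP to within 1.1 kcal/mol: on a next step of the class computed alike allow for that much. Held against this step: the sum, 16.4 kcal/mol, lies 0.4 kcal/mol from the barrier at B3LYP-D3(BJ)/def2-TZVP, 16.0 kcal/mol: inside the allowance.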